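Which bonds have to be made and broken in `CO[C:4]1=[C:6](OC)[C@H:5](OC(F)(F)F)[C:1]1=O>>CO[C:4](/[C:6](OC)=[CH:5]\OC(F)(F)F)=[C:1]=O`, and how high is the barrier of that step?

The step drawn here, read from left to right, is an electrocyclic ring opening of a cyclobutenone to a vinylketene.

Take the bonds by their labels. C1-C5 breaks, and no bond joins two atoms that are apart in the reactant. C1-C4 rises to a double bond, C6-C5 rises to a double bond, and C4-C6 drops to a single bond.

Now look at what sits on these atoms in the reactant. It has a ring of four carbons, which runs C1, C4, C6, C5 and back to C1. C1 is a carbonyl carbon, double-bonded to its oxygen. C4 and C6 share the double bond of the ring, and each of them carries a methoxy group. C5 is the saturated ring carbon and a stereocentre as drawn: it bears one hydrogen and a trifluoromethoxy group.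

What is new in the product is an open chain with two units. One is the ketene unit of oxygen, C1 and C4, with C4 bearing its methoxy group and a single bond to C6. The other is the alkene C6-C5, with C5 bearing a hydrogen and the trifluoromethoxy group.

Both barriers count from the reactant at its lowest located minimum, at B3LYP-D3(BJ)/def2-SVP, with geometries and harmonic frequencies of that level, as an ideal gas at 298.15 K and 1 atm; in this class one molecule passes through the saddle point. A free energy of activation holds more than the electronic barrier: the changes in zero-point energy and thermal enthalpy, and the entropy change times minus the temperature. This step's barrier: 34.4 kcal/mol in electronic energy, 33.3 kcal/mol in free energy; the correction is -1.1 kcal/mol. In the 649 steps counted for this class the median correction is -1.8 kcal/mol, four in five from -2.4 kcal/mol to -1.3 kcal/mol; this step's correction lies over that range. To estimate a further step of this class, take 1.8 kcal/mol off its electronic barrier and expect to be within 0.6 kcal/mol, as for at least four in five counted steps. Here: 32.6 kcal/mol with the median correction, 33.3 kcal/mol by the calculation: 0.7 kcal/mol apart, outside the margin.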